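`CC[S:4][O:2][CH2:6][C:1]#[C:3]c1c(F)c(F)c(F)c(F)c1F`

Look at what is drawn before you think about energies. Sulfur S4 carries an ethyl group and is bonded to O2. O2 sits on the methylene carbon C6, and C6 is attached to the alkyne carbon C1. The other alkyne carbon, C3, bears a pentafluorophenyl ring. Here is the step: `CC[S:4][O:2][CH2:6][C:1]#[C:3]c1c(F)c(F)c(F)c(F)c1F>>CC[S@:4](=[O:2])[C:3](c1c(F)c(F)c(F)c(F)c1F)=[C:1]=[CH2:6]`. As drawn, from left to right, this step is a [2,3]-sigmatropic rearrangement of a propargylic sulfenate to an allenyl sulfoxide.

What must change? The new bond C3-S4 forms, and C6-O2 breaks. The reacting atoms S4, O2, C6, C1 and C3 form a ring of five atoms at the transition state. In the product, C1 is the central allene carbon and C6 is the methylene end.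

How high should the barrier be? The forecaster pictured a compact ring with good orbital overlap. It expected the main cost to lie in distorting the alkyne and stretching the carbon-oxygen bond. The forecaster reasoned that the pentafluorophenyl ring would make C3 more electrophilic toward the incoming sulfur. The forecaster concluded that the barrier would lie somewhat below an unactivated case.

And the energy of the whole step? The forecaster reasoned that gaining a sulfinyl group and a carbon-sulfur bond would release a great deal of energy. Giving up the alkyne for the allene should cost a little. Conjugation of the ring with the new allene should recover some. The forecaster concluded that the sulfoxide would lie well below the sulfenate.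

Now for the calculation. Before you quote any energy, note that the level is ωB97M-V/def2-TZVP//B3LYP-D3(BJ)/def2-SVP in the gas phase, the energies are given in electronic energy and a barrier is counted from the reactant at its lowest located minimum, unless something else is named. So how high is the saddle point? The calculation gives a 22.0 kcal/mol barrier in electronic energy above the reactant at its lowest located minimum at ωB97M-V/def2-TZVP//B3LYP-D3(BJ)/def2-SVP in the gas phase. The blind forecast of 22.0 kcal/mol for the barrier in electronic energy above the reactant at its lowest located minimum at ωB97M-V/def2-TZVP//B3LYP-D3(BJ)/def2-SVP in the gas phase proved exactly right, which counts as a hit.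

What happens when you change the method? Level after level on the same structures (the saddle point and the minima on both sides, from B3LYP-D3(BJ)/def2-SVP), the barrier in electronic energy above the reactant at its lowest located minimum in the gas phase reads 21.8 kcal/mol at B3LYP-D3(BJ)/def2-SVP, 17.2 kcal/mol at B3LYP-D3(BJ)/def2-TZVP, 17.3 kcal/mol at PBE0-D3(BJ)/def2-TZVP, 25.7 kcal/mol at ωB97X-D/6-311+G(d,p) and 22.0 kcal/mol at ωB97M-V/def2-TZVP. Now set each against the level of the geometry. Going from B3LYP-D3(BJ)/def2-SVP to B3LYP-D3(BJ)/def2-TZVP//B3LYP-D3(BJ)/def2-SVP, in electronic energy in the gas phase, lowers the barrier, counted from the reactant at its lowest located minimum, by 4.6 kcal/mol. Next comes the second case: going from B3LYP-D3(BJ)/def2-SVP to PBE0-D3(BJ)/def2-TZVP//B3LYP-D3(BJ)/def2-SVP, in electronic energy in the gas phase, lowers the barrier, counted from the reactant at its lowest located minimum, by 4.5 kcal/mol. Then comes the third case: going from B3LYP-D3(BJ)/def2-SVP to ωB97X-D/6-311+G(d,p)//B3LYP-D3(BJ)/def2-SVP, in electronic energy in the gas phase, raises the barrier, counted from the reactant at its lowest located minimum, by 3.9 kcal/mol.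

And if you surround the molecule with a continuum? You have four cases to read. The barrier, counted from the reactant at its lowest located minimum, moves by 0.1 kcal/mol on the way from the gas phase into a conductor-like polarizable continuum model of acetonitrile, at B3LYP-D3(BJ)/def2-SVP, in electronic energy: the two values count as about the same. Next, the barrier, counted from the reactant at its lowest located minimum, moves by 0.1 kcal/mol on the way from the gas phase into the SMD (solvation model based on density) continuum model of acetonitrile, at B3LYP-D3(BJ)/def2-SVP, in electronic energy: the two values count as about the same. Then, the barrier, counted from the reactant at its lowest located minimum, moves by 0.0 kcal/mol on the way from the gas phase into a conductor-like polarizable continuum model of toluene, at B3LYP-D3(BJ)/def2-SVP, in electronic energy: the two values count as about the same. Finally, the barrier, counted from the reactant at its lowest located minimum, moves by 0.4 kcal/mol on the way from the gas phase into the SMD (solvation model based on density) continuum model of toluene, at B3LYP-D3(BJ)/def2-SVP, in electronic energy: the two values count as about the same.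

Where does the step lead? The step has a reaction energy of -2.7 kcal/mol in electronic energy between the minima at the two ends of the path at ωB97M-V/def2-TZVP//B3LYP-D3(BJ)/def2-SVP in the gas phase. You also find a reaction energy of 6.6 kcal/mol in electronic energy between the minima at the two ends of the path at B3LYP-D3(BJ)/def2-SVP in the gas phase. You then read a reaction energy of -2.5 kcal/mol in electronic energy between the reactant and the product, each at its lowest located minimum at ωB97M-V/def2-TZVP//B3LYP-D3(BJ)/def2-SVP in the gas phase. The blind forecast of -20.0 kcal/mol for the reaction energy in electronic energy between the reactant and the product, each at its lowest located minimum at ωB97M-V/def2-TZVP//B3LYP-D3(BJ)/def2-SVP in the gas phase proved 17.5 kcal/mol too low.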